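The question is what separates the four rival paths open to the diene `CCC[C:2]([CH:5]=[CH2:4])=[CH2:9]` and the dienophile `O=C[CH:8]=[CH2:1]`. All four start from these same two molecules, and on each of them two new carbon-carbon bonds form and a ring of six carbons closes.

The paths part by which end of the dienophile meets which end of the diene. In the meta connection, `CCC[C:2]([CH:5]=[CH2:4])=[CH2:9].O=C[CH:8]=[CH2:1]>>CCC[C:2]1=[CH:5][CH2:4][CH2:1][C@H:8](C=O)[CH2:9]1`, C4-C1 and C9-C8 form. Here C8, the carbon that carries the formyl group, ends up bonded to C9, and C9 is bonded to C2, the ring carbon with the propyl chain. In the para connection, `CCC[C:2]([CH:5]=[CH2:4])=[CH2:9].O=C[CH:8]=[CH2:1]>>CCC[C:2]1=[CH:5][CH2:4][C@@H:8](C=O)[CH2:1][CH2:9]1`, C4-C8 and C9-C1 form, and C8 ends up across the ring from C2. On all four paths C5-C2 rises to a double bond, C4-C5 drops to a single bond, C2-C9 drops to a single bond, and C1-C8 drops to a single bond.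

Each connection then splits by a second name, endo or exo. On an endo path the formyl group on the dienophile points towards the diene's two inner carbons; on an exo path it points away from them. That gives four names: exo meta, endo meta, endo para and exo para. The drawn products of each pair are mirror images: the exo meta path is drawn ending in `CCCC1=CCC[C@H](C=O)C1` and the endo meta path in `CCCC1=CCC[C@@H](C=O)C1`, the endo para path in `CCCC1=CC[C@@H](C=O)CC1` and the exo para path in `CCCC1=CC[C@H](C=O)CC1`. The hand drawn at C8 is arbitrary, since each path gives both enantiomers.

By bond order is meant the Wiberg bond order in the IAO basis, by charge the IAO charge, at B3LYP-D3(BJ)/def2-SVP. Three things are open. How far have the forming bonds come at each transition state? How high is each barrier? And which of the two new bonds has come further on each path?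

Each path passes through a transition state in which the reacting atoms form a ring of six atoms, and the transition state is early in all four paths. Starting from the meta connection, the two forming bonds have made 35% of their change in bond order on average at the transition state of the exo meta path, and the two forming bonds have made 35% of their change in bond order on average at the transition state of the endo meta path. Turning to the para connection, the two forming bonds have made 34% of their change in bond order on average at the transition state of the endo para path, and the two forming bonds have made 33% of their change in bond order on average at the transition state of the exo para path.

For the energies, the level is ωB97M-V/def2-TZVP//B3LYP-D3(BJ)/def2-SVP in the gas phase, the energies are given in electronic energy and a barrier is counted from the separated molecules, unless something else is named. Side by side, in rising order of the barrier in electronic energy above the separated molecules at ωB97M-V/def2-TZVP//B3LYP-D3(BJ)/def2-SVP in the gas phase: the endo para path, 15.3 kcal/mol, and the endo meta path, 15.5 kcal/mol, about the same; the exo para path, 16.9 kcal/mol, and the exo meta path, 17.5 kcal/mol, about the same. Within the endo pair, the barrier in electronic energy above the separated molecules at ωB97M-V/def2-TZVP//B3LYP-D3(BJ)/def2-SVP in the gas phase of the endo meta path and that of the endo para path lie 0.2 kcal/mol apart, which counts as about the same. The endo para path and the endo meta path lie too close to name a winner. The exo paths enter here too: the barrier in electronic energy above the separated molecules at ωB97M-V/def2-TZVP//B3LYP-D3(BJ)/def2-SVP in the gas phase of the exo para path lies 1.6 kcal/mol above that of the endo para path, and the barrier in electronic energy above the separated molecules at ωB97M-V/def2-TZVP//B3LYP-D3(BJ)/def2-SVP in the gas phase of the exo meta path lies 2.2 kcal/mol above that of the endo para path. The four paths span a range of 2.2 kcal/mol between the lowest and the highest value of the barrier in electronic energy above the separated molecules at ωB97M-V/def2-TZVP//B3LYP-D3(BJ)/def2-SVP in the gas phase in the series.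

What distinguishes the four transition states? Take the new bonds one path at a time. At the transition state of the exo meta path, C9-C8 is less advanced than C4-C1, with a synchronicity of 0.70 at the transition state of the exo meta path. C4-C1 is further along than C9-C8 at the transition state of the endo meta path, with a synchronicity of 0.63 at the transition state of the endo meta path. The para connection has the other pair of bonds to compare. At the transition state of the endo para path, C9-C1 is further along than C4-C8, with a synchronicity of 0.59 at the transition state of the endo para path. At the transition state of the exo para path, C4-C8 is less advanced than C9-C1, with a synchronicity of 0.66 at the transition state of the exo para path.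

The carbon that carries the formyl group, C8, is the next place to look. The calculation finds a charge of -0.20 e on C8 at the transition state of the exo meta path and a charge of -0.19 e on C8 at the transition state of the endo meta path. In the para connection it comes to a charge of -0.21 e on C8 at the transition state of the endo para path and a charge of -0.21 e on C8 at the transition state of the exo para path.

For the overall reaction, in rising order of the reaction energy in electronic energy between the separate, relaxed molecules of the two sides at ωB97M-V/def2-TZVP//B3LYP-D3(BJ)/def2-SVP in the gas phase: the endo meta path, -46.7 kcal/mol, and the exo meta path, -46.7 kcal/mol, and the endo para path, -46.0 kcal/mol, and the exo para path, -46.0 kcal/mol, about the same. For comparison, the endo paths have a barrier on the endo para path of 7.9 kcal/mol in electronic energy above the separated molecules at B3LYP-D3(BJ)/def2-SVP in the gas phase and a barrier on the endo meta path of 8.1 kcal/mol in electronic energy above the separated molecules at B3LYP-D3(BJ)/def2-SVP in the gas phase. The exo paths have a barrier on the exo para path of 9.6 kcal/mol in electronic energy above the separated molecules at B3LYP-D3(BJ)/def2-SVP in the gas phase and a barrier on the exo meta path of 10.3 kcal/mol in electronic energy above the separated molecules at B3LYP-D3(BJ)/def2-SVP in the gas phase.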